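As drawn, the reaction is `c1ccc(O[C:3]([CH:8]=[C:2]=[O:1])=[O:10])cc1.FC(F)(F)[CH:6]=[O:5]>>FC(F)(F)[C@@H:6]1[O:10][C:3](Oc2ccccc2)=[CH:8][C:2](=[O:1])[O:5]1`. Two small molecules stand on the left. In one of them a chain of three carbons runs C2, C8, C3. C2 is the ketene carbon, doubly bonded to O1 and to C8; C8 carries one hydrogen; C3 is the carbonyl carbon of a phenyl ester, doubly bonded to O10 and singly bonded to the phenoxy oxygen. In the other molecule, C6 is an aldehyde carbon: it carries one hydrogen and a trifluoromethyl group, and it is doubly bonded to O5. The trifluoromethyl group thus sits directly on C6, and the phenoxy group sits directly on C3, with the phenyl ring attached to C3 through its oxygen.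

One molecule stands on the right, and every atom from the left is found in it. Its ring has six atoms, in the order C6, O10, C3, C8, C2, O5. The ketene-derived molecule brings the four atoms O10, C3, C8 and C2 into this ring, and the aldehyde brings the two atoms C6 and O5. C6 now stands between two ring oxygens and still carries its hydrogen and its trifluoromethyl group; it is drawn as a stereocentre. O10 stands between C6 and C3, and O5 stands between C6 and C2. C2 is a carbonyl carbon on both sides of the arrow, with O1 as its oxygen. C3 begins as a carbonyl carbon and ends as an alkene carbon bearing two oxygens, the ring oxygen and the phenoxy oxygen.

No structure was relaxed in a solvent: each number there rests on single points at the gas-phase geometries and is set against the gas phase; energies are electronic, at B3LYP-D3(BJ)/def2-SVP, the barrier counted from the complex of the two partners; 0.5 kcal/mol or less counts as about the same. The calculation finds for this step a barrier of 7.8 kcal/mol in the gas phase. The conductor-like model raises the barrier by 0.9 kcal/mol in acetonitrile and raises it by 0.5 kcal/mol in toluene: the second counts as about the same as in the gas phase. SMD raises the barrier by 0.7 kcal/mol in acetonitrile and raises it by 0.4 kcal/mol in toluene: the second counts as about the same as in the gas phase. For each solvent the two continuum models, the conductor-like one and SMD, give barriers within 0.5 kcal/mol of each other. The charges are IAO charges. The labelled atoms are the ketene carbons C2 and C8 with the oxygen O1, the ester carbon C3 with its carbonyl oxygen O10, and the aldehyde carbon C6 with its oxygen O5; at these atoms O10-C6 and C2-O5 form, C3-C8 rises to a double bond, and O10-C3, C8-C2 and C6-O5 each drop to a single bond. The labelled atoms bear about as much charge, whatever its sign, at the transition state as at the reactant end of the path. Take 100 steps computed alike whose labelled atoms bear about as much charge, signs aside, at the transition state: acetonitrile in the conductor-like model lowers the barrier in 46 of them, leaves it about the same in 36 and raises it in 18; this step is among the 18 with the higher barrier; in SMD acetonitrile raises this step's barrier.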